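`COC/[CH:1]=[S+:5]/[O-:3].C[C:7]#[C:8]c1ccoc1`

The forecaster's first thought went to the furyl ring on C8 in this drawing: `COC/[CH:1]=[S+:5]/[O-:3].C[C:7]#[C:8]c1ccoc1>>COC[C@H:1]1[S:5][O:3][C:8](c2ccoc2)=[C:7]1C`. The forecaster reasoned that this ring could spread out any positive or radical character at C8 while C7 was already engaged. It concluded that C1-C7 should form ahead of O3-C8. It expected C1-C7 to be clearly the shorter of the two at the transition state. It expected O3-C8 to be still quite long there, since the oxygen end would bond weakly and late.

The height of the climb came next. The forecaster judged that sulfines would be reluctant reagents. It reasoned that alkynes would be poor ones too, since a rigid linear unit would have to bend on the way to the transition state. It assumed that pulling the two molecules into a ring would carry an entropic price. It inferred a barrier from these costs. It thought that the strongly exergonic closing of a stable ring would keep the transition state from being late. It concluded that the transition state would be central overall.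

Now to the calculation.

The step drawn here, read from left to right, is a 1,3-dipolar cycloaddition of a sulfine (a thiocarbonyl oxide) to an alkyne.

Partner A is `COC/[CH:1]=[S+:5]/[O-:3]`, which bears C1, O3 and S5, and partner B is `C[C:7]#[C:8]c1ccoc1`, which bears C7 and C8. In the drawn product C1, S5, O3, C8 and C7 make a five-membered ring, and C1-C7 and O3-C8 are its two new bonds. C1 keeps the methoxymethyl group, C7 the methyl group and C8 the furyl ring.

The gaps between the reacting atoms are the plainest thing to read from the saddle point. The optimised structure has a C1-C7 distance of 2.15 Å at the transition state. The forecast of 2.20 Å for C1-C7 is 0.05 Å longer than the calculated value and counts as a hit. The carbon-oxygen gap comes out as an O3-C8 distance of 2.32 Å. The forecast of 2.55 Å for O3-C8 is 0.23 Å longer than the calculated value. The closed ring has a C1-C7 distance of 1.52 Å at the product end of the path and an O3-C8 distance of 1.37 Å.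

Now the price of reaching that saddle point. Barriers are counted from the complex of the two partners; unless something else is named they are given in free energy (low modes after Grimme, 1 atm), in the gas phase, at ωB97M-V/def2-TZVP//B3LYP-D3(BJ)/def2-SVP. Getting each molecule into its saddle-point shape has a cost of its own. The electronic distortion energy of partner A at B3LYP-D3(BJ)/def2-SVP in the gas phase, 11.5 kcal/mol, is smaller than that of partner B, 13.8 kcal/mol. Their contact at that point brings an electronic interaction energy of -13.4 kcal/mol between the two distorted partners at the transition state at B3LYP-D3(BJ)/def2-SVP in the gas phase. One figure for the climb is a 12.0 kcal/mol barrier in electronic energy above the separated molecules at B3LYP-D3(BJ)/def2-SVP in the gas phase. The second figure is a 30.9 kcal/mol barrier in free energy (low modes after Grimme, 1 atm) above the complex of the two partners at ωB97M-V/def2-TZVP//B3LYP-D3(BJ)/def2-SVP in the gas phase. The blind forecast of 23.0 kcal/mol for the barrier in free energy (low modes after Grimme, 1 atm) above the complex of the two partners at ωB97M-V/def2-TZVP//B3LYP-D3(BJ)/def2-SVP in the gas phase lies 7.9 kcal/mol under the calculated value. Past the saddle point the step ends with a reaction energy in free energy (low modes after Grimme, 1 atm) between the minima at the two ends of the path at ωB97M-V/def2-TZVP//B3LYP-D3(BJ)/def2-SVP in the gas phase that comes to -38.5 kcal/mol.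

How far have the bonds come at the saddle point? The charges are IAO charges and the bond orders are of Wiberg's kind, in the IAO basis, at B3LYP-D3(BJ)/def2-SVP. The two new bonds stand at a C1-C7 bond order of 0.38 at the transition state and an O3-C8 bond order of 0.23. The other three changing bonds show a C1-S5 bond order of 1.30, a C7-C8 bond order of 2.34 and an S5-O3 bond order of 1.17. Put as progress, C1-C7 has covered 38% of the way to its product bond order, and O3-C8 has covered 22% of the way to its product bond order. The two forming bonds have made 30% of their change in bond order on average, and the calculation gives a synchronicity of 0.73 at the transition state. Electrons shift between the molecules as well: partner A has taken up 0.09 e of charge at the transition state, and partner B has given up 0.09 e of charge at the transition state. The path has a single stage. The blind forecast that the transition state would be central does not hold: the saddle point is early.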